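The azide `COC(=O)[N:2]=[N+:1]=[N-:5]` carries a methoxycarbonyl group on N2, while N1 holds the formal positive charge and N5, at the open end of the chain, the formal negative charge. The alkene `C/[CH:6]=[CH:7]\CCC` has a methyl group on C6 and a propyl chain on C7, and each of these two carbons also bears one hydrogen. The reaction as drawn is `COC(=O)[N:2]=[N+:1]=[N-:5].CCC/[CH:7]=[CH:6]\C>>CCC[C@@H:7]1[N:5]=[N:1][N:2](C(=O)OC)[C@@H:6]1C`. N2-C6 forms and N5-C7 forms, and a ring of five atoms closes, running N2, N1, N5, C7, C6. C6-C7 drops to a single bond, and N2-N1 drops to a single bond. As drawn, from left to right, this step is a 1,3-dipolar cycloaddition of an azide to an alkene.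

How high is the barrier of this step? From which starting point is it counted, and does its value move when the level of theory or the medium changes? Any energy needs a convention: unless the sentence names something else, read every energy as electronic energy at ωB97M-V/def2-TZVP on geometries from B3LYP-D3(BJ)/def2-SVP in the gas phase and every barrier as measured from the separated molecules. On that convention, the step has a barrier of 20.3 kcal/mol in electronic energy above the separated molecules at ωB97M-V/def2-TZVP//B3LYP-D3(BJ)/def2-SVP in the gas phase. How high does the same saddle point stand once the two partners have come together in a minimum of their own? Here the step has a barrier of 24.1 kcal/mol in electronic energy above the complex of the two partners at ωB97M-V/def2-TZVP//B3LYP-D3(BJ)/def2-SVP in the gas phase. How far apart do the two zeros lie on the level that supplied the geometries? Counted from the complex of the two partners the barrier in electronic energy at B3LYP-D3(BJ)/def2-SVP in the gas phase is 6.6 kcal/mol higher than counted from the separated molecules. One caution: in a basis of this size each partner borrows the other's basis functions once the two are close, which lowers the complex and the transition state by a few kcal/mol against the separated molecules (basis-set superposition).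

The next thing to vary is the method, while the structures stay fixed. Level after level on the same structures (the saddle point and the minima on both sides, from B3LYP-D3(BJ)/def2-SVP), the barrier in electronic energy above the separated molecules in the gas phase reads 13.0 kcal/mol at B3LYP-D3(BJ)/def2-SVP, 17.0 kcal/mol at B3LYP-D3(BJ)/def2-TZVP, 13.6 kcal/mol at PBE0-D3(BJ)/def2-SVP, 19.2 kcal/mol at ωB97X-D/6-311+G(d,p) and 20.3 kcal/mol at ωB97M-V/def2-TZVP. For a change of basis set alone, in electronic energy in the gas phase, the change from B3LYP-D3(BJ)/def2-SVP to B3LYP-D3(BJ)/def2-TZVP//B3LYP-D3(BJ)/def2-SVP raises the barrier, counted from the separated molecules, by 4.0 kcal/mol. For a change of functional alone, in electronic energy in the gas phase, the change from B3LYP-D3(BJ)/def2-SVP to PBE0-D3(BJ)/def2-SVP//B3LYP-D3(BJ)/def2-SVP moves the barrier, counted from the separated molecules, by 0.6 kcal/mol: the two values count as about the same. For a change of functional and basis set alike, in electronic energy in the gas phase, the change from B3LYP-D3(BJ)/def2-SVP to ωB97X-D/6-311+G(d,p)//B3LYP-D3(BJ)/def2-SVP raises the barrier, counted from the separated molecules, by 6.2 kcal/mol.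

The medium comes last, with two continuum treatments for each of two solvents. Going from the gas phase to a conductor-like polarizable continuum model of acetonitrile at B3LYP-D3(BJ)/def2-SVP, in electronic energy, moves the barrier, counted from the separated molecules, by 0.8 kcal/mol: the two values count as about the same, and going from the gas phase to the SMD (solvation model based on density) continuum model of acetonitrile at B3LYP-D3(BJ)/def2-SVP, in electronic energy, moves the barrier, counted from the separated molecules, by 0.3 kcal/mol: the two values count as about the same. For the other solvent, going from the gas phase to a conductor-like polarizable continuum model of toluene at B3LYP-D3(BJ)/def2-SVP, in electronic energy, moves the barrier, counted from the separated molecules, by 0.5 kcal/mol: the two values count as about the same, and going from the gas phase to the SMD (solvation model based on density) continuum model of toluene at B3LYP-D3(BJ)/def2-SVP, in electronic energy, moves the barrier, counted from the separated molecules, by 0.6 kcal/mol: the two values count as about the same.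

Where does the step lead? It ends in the ring `CCC[C@@H:7]1[N:5]=[N:1][N:2](C(=O)OC)[C@@H:6]1C`, with the ester group still on N2, the methyl group on C6 and the propyl chain on C7. The step has a reaction energy that comes to -24.6 kcal/mol in electronic energy between the minima at the two ends of the path at B3LYP-D3(BJ)/def2-SVP in the gas phase. The step also has a reaction energy that comes to -29.8 kcal/mol in electronic energy between the minima at the two ends of the path at ωB97M-V/def2-TZVP//B3LYP-D3(BJ)/def2-SVP in the gas phase.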